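Two bonds have to be made in `COC(=O)C[C:8]#[N+:3][S-:5].C[C:4](C)=[N:7]CC#N>>COC(=O)C[C:8]1=[N:3][S:5][N:7](CC#N)[C:4]1(C)C`: C8-C4 and S5-N7. No bond is severed in the drawing. C8-N3 is triple on the left and double on the right. C4-N7 drops to a single bond. On the right, C4 carries two methyl groups, N7 the cyanomethyl group, and C8 a methylene bearing the ester group. S5 stays bound to N3 on both sides. C8, N3, S5, N7 and C4 then make up the five-membered ring of the product.

The step drawn here, read from left to right, is a 1,3-dipolar cycloaddition of a nitrile sulfide to an imine. This way round is one of two ways in which these two partners could add; calculation alone does not settle which way such partners take in an experiment.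

The saddle point of this step and the minima on both sides were optimised at B3LYP-D3(BJ)/def2-SVP, which is the geometry's own level. All that follows concerns this one saddle point. Two questions are open. What does the barrier come to at the level of the geometry? And how far does that number differ at two other levels, each a single point on those geometries?

The setting, unless another is named: electronic energy, B3LYP-D3(BJ)/def2-SVP, the gas phase, with a barrier measured from the separated molecules. For the climb to the saddle point, the calculation arrives at a barrier of 7.6 kcal/mol above the separated molecules, in electronic energy at B3LYP-D3(BJ)/def2-SVP in the gas phase. The step as a whole has a reaction energy that comes to -31.1 kcal/mol between the separate, relaxed molecules of the two sides, in electronic energy at B3LYP-D3(BJ)/def2-SVP in the gas phase.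

The two other levels can be taken one after another. On these structures the saddle point stands at a barrier of 15.1 kcal/mol above the separated molecules, in electronic energy at ωB97M-V/def2-TZVP//B3LYP-D3(BJ)/def2-SVP in the gas phase. For the step as a whole there is a reaction energy that comes to -38.3 kcal/mol between the separate, relaxed molecules of the two sides, in electronic energy at ωB97M-V/def2-TZVP//B3LYP-D3(BJ)/def2-SVP in the gas phase. Set beside the geometry's own level, from B3LYP-D3(BJ)/def2-SVP to ωB97M-V/def2-TZVP//B3LYP-D3(BJ)/def2-SVP the barrier, counted from the separated molecules, rises by 7.5 kcal/mol; both barriers are in electronic energy in the gas phase.

The remaining single points place the saddle point at a barrier of 18.3 kcal/mol above the separated molecules, in electronic energy at ωB97X-D/def2-TZVP//B3LYP-D3(BJ)/def2-SVP in the gas phase. The two sides of the step are separated by a reaction energy that comes to -32.6 kcal/mol between the separate, relaxed molecules of the two sides, in electronic energy at ωB97X-D/def2-TZVP//B3LYP-D3(BJ)/def2-SVP in the gas phase. Against the geometry's own level once more, from B3LYP-D3(BJ)/def2-SVP to ωB97X-D/def2-TZVP//B3LYP-D3(BJ)/def2-SVP the barrier, counted from the separated molecules, rises by 10.7 kcal/mol; both barriers are in electronic energy in the gas phase.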